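In `c1coc(S[C:9]([O:4][CH2:2][CH:8]=[CH2:7])=[S:6])n1>>c1coc(S[C:9](=[O:4])[S:6][CH2:7][CH:8]=[CH2:2])n1`, the bond to be made is S6-C7 and the bond to be broken is O4-C2. As drawn, from left to right, this step is a concerted [3,3] rearrangement of an O-allylic thiono compound to the S-allylic thiolo compound. The reactant `[CH2:7]=[CH:8][CH2:2][O:4][C:9](=[S:6])Sc1ncco1` has a thiocarbonyl carbon, C9, that carries three heteroatoms: the doubly bonded sulfur S6, the singly bonded oxygen O4, and a second sulfur, which links C9 to the carbon between the oxygen and the nitrogen of a five-membered ring. O4 bears the allyl chain, in which C2 is a methylene carbon, C8 a methine carbon and C7 the terminal methylene of the C8-C7 double bond. Read along their connections, S6, C9, O4, C2, C8 and C7 form an open chain of six atoms; the new bond joins its two ends, and the break falls at its middle. S6-C9 drops to a single bond, C9-O4 rises to a double bond, C8-C7 drops to a single bond, and C2-C8 rises to a double bond. The ring of the reacting atoms at the saddle point has six atoms and is a chair. In the product `[CH2:2]=[CH:8][CH2:7][S:6][C:9](=[O:4])Sc1ncco1`, C9 is a carbonyl carbon bearing two sulfurs, S6 bears the allyl chain through C7, and C2 is the new terminal methylene. Both barriers are electronic energies in the gas phase, counted from the reactant at its lowest located minimum, on geometries from B3LYP-D3(BJ)/def2-SVP. Between B3LYP-D3(BJ)/def2-SVP and B3LYP-D3(BJ)/def2-TZVP this step's barrier moves by -0.8 kcal/mol: from 21.6 kcal/mol to 20.8 kcal/mol. The class's own record, 201 steps computed alike: a median move of -1.4 kcal/mol, eight of ten from -2.1 kcal/mol to -0.8 kcal/mol: this step lies at the upper edge of that span. A next step of this class computed alike: its barrier at B3LYP-D3(BJ)/def2-SVP plus the class's median, give or take 0.7 kcal/mol, is what to expect at B3LYP-D3(BJ)/def2-TZVP: it held in eight of ten or more of these steps. This step's own barriers, 21.6 kcal/mol at B3LYP-D3(BJ)/def2-SVP and 20.8 kcal/mol at B3LYP-D3(BJ)/def2-TZVP, differ by 0.8 kcal/mol; once the median is added the distance is 0.6 kcal/mol (the sum: 20.2 kcal/mol): within the allowance. This step does not belong to the 201 steps counted.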